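The forecaster's first thought goes to the ring in this reaction: `C[Si](C)(C)C[C:7]1=[CH:2][C@H:5](C)[N:4]=[N:8][CH2:6]1>>C[Si](C)(C)C[C:7](/[CH:2]=[CH:5]/C)=[CH2:6].[N:8]#[N:4]`.

What does the drawing hold? The reactant is a six-membered ring. Walking round it, one meets C7, C2, C5, N4, N8 and C6. One double bond joins C7 to C2, and another joins N4 to N8. C5 carries a methyl group and a hydrogen, C6 is a methylene carbon, and C7 carries the trimethylsilylmethyl group. C5-N4 and C6-N8 are the two bonds that break, so N4 and N8 leave as a dinitrogen molecule with a triple bond between them. The four carbons C6, C7, C2 and C5 stay behind as a chain. On the right of the arrow, C2 is doubly bonded to C5, C7 is doubly bonded to C6, and C2-C7 has dropped to a single bond. The methyl group and the trimethylsilylmethyl group stay on their carbons.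

The step drawn here, read from left to right, is a retro-Diels-Alder loss of dinitrogen from a 3,6-dihydropyridazine to a diene.

What might someone with only these drawings say about the energy of the step? The forecaster reasoned that a very stable dinitrogen molecule and a conjugated diene would form. It expected a large driving force from that. It judged that such a driving force should hold the barrier down. The forecaster concluded that the transition state should be early, reached before the breaking bonds had stretched much.

Would the two breaking bonds be alike? The forecaster judged that they would differ. It reasoned that C5 with its methyl group could bear partial radical or cationic character better than the unsubstituted C6. It thought the trimethylsilylmethyl group on C7 would act from a more remote position than the methyl group on C5. It concluded that C5-N4 should be the longer bond at the transition state, with C6-N8 somewhat shorter.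

Now to the calculation, and energies come next. One convention covers them: barriers are counted from the reactant at its lowest located minimum; unless something else is named they are given in electronic energy, in the gas phase, at ωB97M-V/def2-TZVP//B3LYP-D3(BJ)/def2-SVP. For the step as a whole the calculation returns a reaction energy of -34.7 kcal/mol in electronic energy between the separate, relaxed molecules of the two sides at ωB97M-V/def2-TZVP//B3LYP-D3(BJ)/def2-SVP in the gas phase.

How high is the pass on the way there? The optimised saddle point stands at a barrier of 12.9 kcal/mol in electronic energy above the reactant at its lowest located minimum at ωB97M-V/def2-TZVP//B3LYP-D3(BJ)/def2-SVP in the gas phase. The blind forecast of 27.0 kcal/mol for the barrier in electronic energy above the reactant at its lowest located minimum at ωB97M-V/def2-TZVP//B3LYP-D3(BJ)/def2-SVP in the gas phase lies 14.1 kcal/mol over the calculated value.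

How long are the two carbon-nitrogen bonds? The path opens with a C5-N4 distance of 1.52 Å at the reactant end of the path and a C6-N8 distance of 1.50 Å. The saddle point has a C5-N4 distance of 1.85 Å at the transition state. The forecast of 2.18 Å for C5-N4 is 0.33 Å longer than the calculated value. The other breaking bond stands at a C6-N8 distance of 1.81 Å. The forecast of 2.05 Å for C6-N8 is 0.24 Å longer than the calculated value. C6-N8 at the transition state, 1.81 Å, is shorter than C5-N4, 1.85 Å.

How much of each bond remains at that point? By bond order is meant the Wiberg bond order in the IAO basis, by charge the IAO charge, at B3LYP-D3(BJ)/def2-SVP. The bond order of C5-N4 at the transition state, 0.56, and that of C6-N8, 0.61, are about the same. Around the rest of the ring the same structure has a bond order of 1.27 for C5-C2 at the transition state, a bond order of 1.25 for C7-C6 and a bond order of 1.53 for C2-C7. The nitrogen pair shows a bond order of 2.33 for N8-N4.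

What do the two nitrogen atoms carry? N8 has -0.10 e on N8 at the reactant end of the path and then -0.08 e on N8 at the transition state. N4 has -0.10 e on N4 at the reactant end of the path and then -0.09 e on N4 at the transition state.

Does the change come in a single sweep along the path? Along the path the bonds change in one stage, and along the path C5-N4 and C6-N8 change together.

How far has the system come at the saddle point? C5-N4 has made 40% of its change in bond order at the transition state, and C6-N8 has made 36% of its change in bond order. The two breaking bonds have made 38% of their change in bond order on average. C5-N4 and C6-N8 are about equally far along at the transition state. The blind forecast that the transition state would be early holds: the transition state is early.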